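I start at the reactant end, with every bond still as drawn. The molecule is `C=[C:8](C#N)[C:2](=C)[N:4]=[O:7]`. I read off the connections. C8 carries a methylene end and a cyano group. C8 is bonded to C2. C2 carries its own methylene end and the nitroso group, through N4. N4 is double-bonded to O7.

Now the product, `C=[C:8](C#N)[N+:4]([O-:7])=[C:2]=C`. Here C8 sits on N4. C2 is no longer attached to C8. C2 is held between its methylene end and N4, with a double bond drawn on each side. N4 bears a formal positive charge and O7 a formal negative one.

I list the changes. C8-N4 forms. C2-C8 breaks. C2-N4 rises to a double bond. N4-O7 drops to a single bond. So the group on C8 moves from C2 to the neighbouring N4. At the transition state C2, N4 and C8 form a ring of three atoms. O7 stands outside that ring.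

My questions are these. How high is the climb? Where on the path does the transition state lie? How do the lengths of the new bond and the old bond stand against each other on the way?

I need conventions before any number. On bonding, the charges are IAO charges and the bond orders are of Wiberg's kind, in the IAO basis. On energies, barriers are counted from the minimum at the reactant end of the path; unless something else is named they are given in electronic energy, in the gas phase, at B3LYP-D3(BJ)/def2-SVP.

I walk forward and stop near the middle of the stretch. What I look at is the triangle: C8 reaching for N4 while still held by C2. The calculation finds that at 52% of the stretch of the path in which the bonds change the electronic energy at B3LYP-D3(BJ)/def2-SVP in the gas phase is 65.9 kcal/mol above the minimum at the reactant end of the path, with C8-N4 at 1.72 Å (bond order 0.49), C2-C8 at 1.77 Å (0.58).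

How many stages does this path have? The path has a single stage.

Where are the midpoints of the two bond changes? For the new bond, C8-N4 is half changed at 51% of the stretch of the path in which the bonds change. For the old bond, C2-C8 is half changed at 55% of that stretch.

Next I look for the top. Along the path, the transition state comes at 59% of that stretch. As for its character, judged by how far the bond changes have come, the transition state is central.

Now the height itself. The climb comes out as a barrier of 67.5 kcal/mol in electronic energy above the minimum at the reactant end of the path at B3LYP-D3(BJ)/def2-SVP in the gas phase. A second treatment on the same geometry yields a barrier of 70.8 kcal/mol in electronic energy above the minimum at the reactant end of the path at ωB97M-V/def2-TZVP//B3LYP-D3(BJ)/def2-SVP in the gas phase.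

I go past the top. What I check now is again the pair of distances from C8, one to N4 and one to C2. On the product side, at 74% of the stretch of the path in which the bonds change the electronic energy at B3LYP-D3(BJ)/def2-SVP in the gas phase is 60.6 kcal/mol above the minimum at the reactant end of the path, with C8-N4 at 1.59 Å (bond order 0.74), C2-C8 at 1.97 Å (0.20).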